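`CCOC(=O)c1ccc[c:6](-[c:3]2[n:9][o:1][c:5](=O)[o:8]2)c1`

On the drawing an ethyl ester group stands on a benzene ring, meta to the ring carbon C6, and C6 carries a five-membered heterocycle through its bond to C3: `CCOC(=O)c1ccc[c:6](-[c:3]2[n:9][o:1][c:5](=O)[o:8]2)c1>>CCOC(=O)c1ccc[c:6]([N:9]=[C:3]=[O:8])c1.O=[C:5]=[O:1]`. The step drawn here, read from left to right, is a loss of carbon dioxide from a dioxazolone to an isocyanate (the Lossen type). The left side is one molecule, `CCOC(=O)c1ccc[c:6](-[c:3]2[n:9][o:1][c:5](=O)[o:8]2)c1`, and its five-membered ring holds two carbons, one nitrogen and two oxygens in the sequence C3, N9, O1, C5, O8. C5 is a carbonyl carbon, with one oxygen outside the ring and O1 and O8 inside it. The right side is two molecules: the aryl isocyanate `CCOC(=O)c1ccc[c:6]([N:9]=[C:3]=[O:8])c1` and carbon dioxide `O=[C:5]=[O:1]`. One bond is new: C6-N9 forms, and the aryl ring now carries nitrogen at the carbon that carried C3. Three bonds are gone. C6-C3 breaks, which takes the heterocycle off the aryl carbon. N9-O1 breaks and C5-O8 breaks, which opens the ring at two places and parts it into two fragments. One fragment holds N9, C3 and O8, and it stays on the aryl ring through the new bond at N9. The other holds C5, O1 and the carbonyl oxygen, and it leaves as carbon dioxide. In the isocyanate C3-O8 rises to a double bond, and in carbon dioxide O1-C5 rises to a double bond. Both reaction energies are differences between the separate, relaxed molecules of the two sides, product side less reactant side; throughout this class one molecule becomes two; everything here is at B3LYP-D3(BJ)/def2-SVP in the gas phase, the geometries and harmonic frequencies too. In electronic energy the reaction energy is -41.2 kcal/mol, with zero-point energy -43.9 kcal/mol: this step's correction comes to -2.7 kcal/mol. Every vibration keeps some energy even at absolute zero, its zero-point energy; two molecules made from one have fewer vibrations together than the one had. Taking every class together, over 8,144 computed steps in which one molecule becomes two, none larger than 24 non-hydrogen atoms, the median of the corrections is -3.8 kcal/mol and four in five fall between -5.0 kcal/mol and -2.4 kcal/mol; for a step whose class is not counted, that gives: electronic reaction energy less 3.8 kcal/mol, margin 1.4 kcal/mol. Counting this class alone, 256 steps give a median correction of -2.6 kcal/mol, four in five between -2.8 kcal/mol and -2.5 kcal/mol; this step lies inside that range. The finer rule puts the reaction energy with zero-point energy of a further step of the class at its electronic reaction energy less 2.6 kcal/mol, margin 0.2 kcal/mol, as far as that range reaches from the median; both margins are on the correction between the two kinds of energy, neither on the level's own error. This step by the coarser rule: -45.0 kcal/mol, against -43.9 kcal/mol from the calculation, a gap of 1.1 kcal/mol, inside that rule's margin of 1.4 kcal/mol. The class's rule, worked likewise: -41.2 kcal/mol less 2.6 kcal/mol gives -43.8 kcal/mol, 0.1 kcal/mol from the computed -43.9 kcal/mol, inside the class's margin of 0.2 kcal/mol; here the class's rule comes nearer.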